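`C=[C:9]=[C:8](C)[C:2](C)(N)[OH:4]`

Student: How high is the barrier of this hydroxyl shift, and how far does the number differ from one level of theory to another?

Tutor: Let us begin with the bonds. C9-O4 forms and C2-O4 breaks. The starting material `C=[C:9]=[C:8](C)[C:2](C)(N)[OH:4]` carries the hydroxyl group O4 on C2, a carbon that also bears a methyl group and an amino group. C2 is bonded to C8, and C8 is bonded to C9, the middle carbon of the cumulated pair of double bonds. In the product `C=[C:9]([OH:4])/[C:8](C)=[C:2](/C)N` the same oxygen stands on C9. The carbon chain has to adjust to this move: C9-C8 drops to a single bond, and C8-C2 rises to a double bond. The outer methylene end keeps its double bond to C9 on both sides of the arrow.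

Now look at which atoms take part. O4 leaves C2 and arrives at C9, with C8 between them, and at the saddle point the reacting atoms form a ring of four atoms.

That leaves two questions open. How high is the climb to this saddle point? And what does each of the other levels say when it is applied to the same structures? The saddle point and the minima on both sides were optimised at B3LYP-D3(BJ)/def2-SVP; every other level is a single point on those structures.

Before any energy, the convention: barriers are counted from the minimum at the reactant end of the path; unless something else is named they are given in electronic energy, in the gas phase, at B3LYP-D3(BJ)/def2-SVP.

With that settled, the barrier in electronic energy above the minimum at the reactant end of the path in the gas phase, always with the saddle point and the minima on both sides as optimised at B3LYP-D3(BJ)/def2-SVP, comes to 51.1 kcal/mol at B3LYP-D3(BJ)/def2-SVP, 50.7 kcal/mol at B3LYP/def2-SVP, 58.1 kcal/mol at M06-2X/def2-TZVP and 54.5 kcal/mol at ωB97M-V/def2-TZVP.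

The reaction energies come next, in the same order of levels. The geometry's own level yields a reaction energy in electronic energy between the minima at the two ends of the path at B3LYP-D3(BJ)/def2-SVP in the gas phase that comes to -19.3 kcal/mol. Next stands a reaction energy in electronic energy between the minima at the two ends of the path at B3LYP/def2-SVP//B3LYP-D3(BJ)/def2-SVP in the gas phase that comes to -19.2 kcal/mol. The third level supplies a reaction energy in electronic energy between the minima at the two ends of the path at M06-2X/def2-TZVP//B3LYP-D3(BJ)/def2-SVP in the gas phase that comes to -14.9 kcal/mol. The fourth contributes a reaction energy in electronic energy between the minima at the two ends of the path at ωB97M-V/def2-TZVP//B3LYP-D3(BJ)/def2-SVP in the gas phase that comes to -14.3 kcal/mol.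

Now your second question, the shifts of the barrier against the geometry's own level. To start, in electronic energy in the gas phase, the change from B3LYP-D3(BJ)/def2-SVP to B3LYP/def2-SVP//B3LYP-D3(BJ)/def2-SVP moves the barrier, counted from the minimum at the reactant end of the path, by 0.4 kcal/mol, which counts as about the same. Then, in electronic energy in the gas phase, the change from B3LYP-D3(BJ)/def2-SVP to M06-2X/def2-TZVP//B3LYP-D3(BJ)/def2-SVP raises the barrier, counted from the minimum at the reactant end of the path, by 7.1 kcal/mol. Finally, in electronic energy in the gas phase, the change from B3LYP-D3(BJ)/def2-SVP to ωB97M-V/def2-TZVP//B3LYP-D3(BJ)/def2-SVP raises the barrier, counted from the minimum at the reactant end of the path, by 3.4 kcal/mol.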